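Which bonds have to be made and which have to be broken in `COC(OC)/[N:1]=[C:6](\C)[O:7][C:8](C)=O>>COC(OC)[N:1]([C:6](C)=[O:7])[C:8](C)=O`?

N1-C8 forms and O7-C8 breaks. As drawn, from left to right, this step is a Mumm rearrangement.

Let us take the reactant side slowly. The reactant is an open-chain isoimide. N1 carries a dimethoxymethyl group, a carbon with two methoxy groups and one hydrogen, and N1 is joined by a double bond to C6. C6 also bears a methyl group and O7. O7 is a bridging oxygen with two single bonds, one to C6 and one to C8. C8 is an acetyl carbon: it bears a methyl group and a carbonyl oxygen, and with O7 it has two oxygens on it.

Now the product side. The product is an imide. N1 has three single bonds, to the dimethoxymethyl carbon, to C6 and to C8, and it carries no hydrogen. C6 and C8 are both acetyl carbons on N1, each with a methyl group and a carbonyl oxygen, and the carbonyl oxygen on C6 is O7. C8 now has one oxygen and N1 on it. C6-O7 rises to a double bond, and C6-N1 drops to a single bond.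

Reaction energies are differences between the reactant and the product, each at its lowest located minimum; both levels are run on one set of geometries, from B3LYP-D3(BJ)/def2-SVP; the energies are electronic, in the gas phase. At B3LYP-D3(BJ)/def2-SVP this step's reaction energy is -18.5 kcal/mol; at ωB97M-V/def2-TZVP it is -14.8 kcal/mol; that is a shift of +3.7 kcal/mol. In this class, with 147 steps counted, the shift has a median of +2.3 kcal/mol, eight of ten from +1.5 kcal/mol to +3.1 kcal/mol; this step is among those counted and lies over that span. For a further step of this class, its reaction energy at B3LYP-D3(BJ)/def2-SVP plus 2.3 kcal/mol stands for the one at ωB97M-V/def2-TZVP; 0.8 kcal/mol is the margin, that span's farthest reach from its median; it is the shift's spread that the margin measures: how near either level comes to the true value is another matter. Applied to this step, the rule turns -18.5 kcal/mol into -16.2 kcal/mol (plus 2.3 kcal/mol), where ωB97M-V/def2-TZVP gives -14.8 kcal/mol, 1.4 kcal/mol away, outside the margin.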